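`CC[N:5](/[CH:9]=[N:3]/c1cccc(F)c1)[C:6](C)=O`

The bonds to settle are C6-N3 and C6-N5 in `CC[N:5](/[CH:9]=[N:3]/c1cccc(F)c1)[C:6](C)=O>>CC/[N:5]=[CH:9]/[N:3](c1cccc(F)c1)[C:6](C)=O`. C6-N3 forms and C6-N5 breaks. The acyl carbon C6 carries a methyl group and a carbonyl oxygen. It starts on N5, the nitrogen with the ethyl group, and ends on N3, the nitrogen with the fluorophenyl ring. C9 stays between the two nitrogens and keeps its hydrogen. The drawing changes there as well: N5-C9 rises to a double bond and C9-N3 drops to a single bond. The step drawn here, read from left to right, is a 1,3-shift of an acyl group between the two nitrogens of an amidine.

One saddle point stands between the two ends. How high is it? Which number do I call the barrier? What does each kind of energy make of that height? From which structure do I count? I take these one at a time.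

I need a convention before I quote anything. The level is ωB97M-V/def2-TZVP//B3LYP-D3(BJ)/def2-SVP in the gas phase, the energies are given in electronic energy and a barrier is counted from the reactant at its lowest located minimum, unless something else is named. I begin with the bare electronic energy. The calculation gives a 40.7 kcal/mol barrier above the reactant at its lowest located minimum, in electronic energy at ωB97M-V/def2-TZVP//B3LYP-D3(BJ)/def2-SVP in the gas phase.

I keep the structures and move to the next kind of energy, with zero-point energy included. Now I have a 38.6 kcal/mol barrier above the reactant at its lowest located minimum, in electronic energy with zero-point energy at ωB97M-V/def2-TZVP//B3LYP-D3(BJ)/def2-SVP in the gas phase. Then I go on to enthalpy. That step brings me to a 38.7 kcal/mol barrier above the reactant at its lowest located minimum, in enthalpy at ωB97M-V/def2-TZVP//B3LYP-D3(BJ)/def2-SVP in the gas phase. Free energy comes next, with every vibration still harmonic. The saddle point stands at a 38.4 kcal/mol barrier above the reactant at its lowest located minimum, in free energy (harmonic, 1 atm) at ωB97M-V/def2-TZVP//B3LYP-D3(BJ)/def2-SVP in the gas phase.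

The treatment after Grimme gives each vibration an entropy between that of a harmonic oscillator and that of a free rotor, the softer the vibration the closer to the rotor, while zero-point energy and enthalpy stay harmonic. With it I arrive at a 38.7 kcal/mol barrier above the reactant at its lowest located minimum, in free energy (low modes after Grimme, 1 atm) at ωB97M-V/def2-TZVP//B3LYP-D3(BJ)/def2-SVP in the gas phase.

The standard state remains, and I change it for both treatments. The harmonic treatment gives a 38.4 kcal/mol barrier above the reactant at its lowest located minimum, in free energy (harmonic, 1 M) at ωB97M-V/def2-TZVP//B3LYP-D3(BJ)/def2-SVP in the gas phase. The treatment after Grimme gives a 38.7 kcal/mol barrier above the reactant at its lowest located minimum, in free energy (low modes after Grimme, 1 M) at ωB97M-V/def2-TZVP//B3LYP-D3(BJ)/def2-SVP in the gas phase.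

That settles the kinds of energy. Next comes the zero. Up to here I have counted from the reactant at its lowest located minimum. The minimum at the reactant end of the path is a starting point of its own. Counting from there, I find a 37.6 kcal/mol barrier above the minimum at the reactant end of the path, in electronic energy at ωB97M-V/def2-TZVP//B3LYP-D3(BJ)/def2-SVP in the gas phase.

Where does the step lead? The calculation has a reaction energy of 6.9 kcal/mol between the minima at the two ends of the path, in electronic energy at B3LYP-D3(BJ)/def2-SVP in the gas phase. It also has a reaction energy of 5.7 kcal/mol between the minima at the two ends of the path, in electronic energy at ωB97M-V/def2-TZVP//B3LYP-D3(BJ)/def2-SVP in the gas phase.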